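Which bonds have to be made and broken in `CN(C)c1c[c:1]([O:7][CH2:4][CH:11]=[CH2:10])[cH:3][cH:6][cH:5]1>>CN(C)C1=C[C:1](=[O:7])[C@H:3]([CH2:10][CH:11]=[CH2:4])[CH:6]=[CH:5]1`? C3-C10 forms and O7-C4 breaks. Six further bonds between labelled atoms change their order. The step drawn here, read from left to right, is a Claisen-type [3,3]-sigmatropic rearrangement of an allyl vinyl or allyl aryl ether, sulfide or amine.

What is the reactant? The molecule `[CH2:10]=[CH:11][CH2:4][O:7][c:1]1[cH:3][cH:6][cH:5]c(N(C)C)c1` has a six-membered benzene ring with two groups on it. C1 carries O7, and O7 carries the allyl chain. That chain starts at the methylene carbon C4, goes on to C11 with its one hydrogen, and ends at the terminal methylene carbon C10. C11 and C10 share the double bond of the chain, and the chain bears no further substituent.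

What stands on and next to the reacting ring atoms? C3 is a ring neighbour of C1 and bears one hydrogen. The second ring neighbour of C3 is C6, and C5 comes next along the ring; each of these two bears one hydrogen as well. On the remaining side of C1 lies an unlabelled ring carbon with one hydrogen. Beyond it stands the ring carbon that carries the dimethylamino group. That carbon is bonded to C5 and lies across the ring from C3.

What is the product? The molecule `[CH2:4]=[CH:11][CH2:10][C@@H:3]1[CH:6]=[CH:5]C(N(C)C)=C[C:1]1=[O:7]` is a six-membered ring ketone, with O7 now doubly bonded to C1. C3 is a saturated ring carbon and a stereocentre as drawn: it bears its hydrogen and the allyl chain. The chain is now attached through C10, and C4 has become its terminal methylene carbon. The ring has two carbon-carbon double bonds, one between C6 and C5, the other between the amino-bearing carbon and its unlabelled neighbour.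

How does each remaining bond between labelled atoms change? C1-O7 rises to a double bond. C4-C11 rises to a double bond. C11-C10 drops to a single bond. C3-C1 drops to a single bond. C3-C6 drops to a single bond. C6-C5 rises to a double bond.

What shape do the reacting atoms take? At the saddle point, C3, C1, O7, C4, C11 and C10 form a six-membered ring, and that ring is a chair. C3-C6 and C6-C5 lie outside this ring.

Counted from the minimum at the reactant end of the path, the energies are electronic, at B3LYP-D3(BJ)/def2-SVP in the gas phase; how far a bond has come is measured by the share made of its change in Wiberg bond order from end to end of the path. 32.5 kcal/mol is the barrier, +6.5 kcal/mol the reaction energy. At the saddle point C3-C10 measures 2.20 Å (bond order 0.37) and O7-C4 measures 2.06 Å (bond order 0.33).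

The 2,117 steps of its class, computed alike, have a median of 44% for how far the two forming and breaking bonds have come at the saddle point, and eight of ten lie between 37% and 54%; here it is 52% on the mean: this step lies inside that span. These steps split at their median reaction energy, -16.3 kcal/mol: the more downhill half has its saddle points at a median of 41%, the other half at 46%: in this class the bonds have come less far at the saddle points of the more downhill steps; this step is of the less downhill half. Three classes, computed alike and ordered by their median reaction energies, each with that median and, behind it, the median of how far the bonds have come at its saddle points: a 1,3-dipolar cycloaddition of an azomethine ylide to an alkene, 258 steps: -43.0 kcal/mol, 27%; this step's class, 2,117 steps: -16.3 kcal/mol, 44%; a loss of dihydrogen from a cyclohexa-1,4-diene to an arene, 45 steps: -3.4 kcal/mol, 47%. In this step's class the bonds have come within 10 points of the class's median in eight of ten or more of the steps: so much to allow for on a next step of the class; less far the more downhill that next step is.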